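Read `c1ccc([C:8]2=[C:10](C3CCC3)[C:1](=[O:5])[C:3](=[O:6])[O:9]2)cc1>>[O+:6]#[C-:3].c1ccc([C:8](=[O:9])[C:10](C2CCC2)=[C:1]=[O:5])cc1` and put your finger on O9-C3 and C3-C1: these are the two bonds that have to break. As drawn, from left to right, this step is a loss of carbon monoxide from a furan-2,3-dione to an alpha-oxoketene.

What is the reactant? It is a single five-membered ring, and you can walk round it: O9, C8, C10, C1, C3 and back to O9. C8 and C10 are joined by a double bond. C8 bears a phenyl group and C10 bears a cyclobutyl group. C1 and C3 are neighbouring carbonyl carbons, C1 holding O5 and C3 holding O6, each by a double bond. O9 is the ring oxygen, bonded to C3 on one side and to C8 on the other.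

What is there to make? Between atoms that stood apart, nothing: no new bond forms here. The step cuts C3 and its O6 out of the ring. With O9-C3 and C3-C1 broken, the ring is open, and C3 leaves with O6 as carbon monoxide, a molecule of two atoms in which C3-O6 rises to a triple bond.

And the other product? It is an open chain. O9-C8 rises to a double bond, so C8 is now a ketone carbon bearing the phenyl group. C10-C8 drops to a single bond. C1-C10 rises to a double bond, so C1 now bears two double bonds, one to C10 and one to O5, while C10 keeps its cyclobutyl group.

The geometries come from B3LYP-D3(BJ)/def2-SVP; the barriers, electronic energies in the gas phase, count from the reactant at its lowest located minimum. The barrier of this step: 33.5 kcal/mol at M06-2X/def2-TZVP; 32.2 kcal/mol at ωB97M-V/def2-TZVP; the move, -1.3 kcal/mol. The class's own record, 219 steps computed alike: a median move of -1.0 kcal/mol, eight of ten from -1.5 kcal/mol to -0.4 kcal/mol: this step lies inside that span. For a next step of this class computed alike: add the class's median to the barrier at M06-2X/def2-TZVP and allow for 0.6 kcal/mol: so near the sum came to the barrier at ωB97M-V/def2-TZVP in eight of ten or more of these steps. This step's own sum, 32.5 kcal/mol, misses its barrier at ωB97M-V/def2-TZVP by 0.3 kcal/mol: within the allowance.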